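`CC/[N:2]=[C:1](\C)[N:9](C)[C:8](=O)COC(C)=O`

Read as drawn, both structures place an ethyl group on N2, a methyl group on C1 and a methyl group on N9, and the reaction is written `CC/[N:2]=[C:1](\C)[N:9](C)[C:8](=O)COC(C)=O>>CC[N:2](/[C:1](C)=[N:9]/C)[C:8](=O)COC(C)=O`.

The step drawn here, read from left to right, is a 1,3-shift of an acyl group between the two nitrogens of an amidine.

In the reactant, N2 has two neighbours: it bears the ethyl group and is double-bonded to C1. C1 is the amidine carbon, with its methyl group, N2 and N9 as its three neighbours. N9 has three neighbours, joined by single bonds to C1, to its methyl group and to the acyl carbon C8. C8 carries a carbonyl oxygen and a methylene group, and that methylene group bears the single-bonded oxygen of an acetate ester. Neither side of the arrow holds a ring or a formal charge, and the two structures are isomers. Both nitrogens are attached to C1 on each side of the arrow, and C8 is bonded to exactly one nitrogen in each structure.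

Four bonds change, all among C1, N2, N9 and C8. C8-N2 forms. C8-N9 breaks. N9-C1 rises to a double bond. C1-N2 drops to a single bond. The carbonyl oxygen on C8, the methylene group, the acetate ester, the ethyl group and both methyl groups take part in none of these changes. In the product, N2 has three neighbours, namely the ethyl group, C1 and the acyl carbon C8, while N9 bears its methyl group and a double bond to C1.

Counted from the reactant at its lowest located minimum; in this class one molecule passes through the saddle point; all at B3LYP-D3(BJ)/def2-SVP in the gas phase, the geometries and harmonic frequencies too.

Zero-point energy is what a molecule's vibrations keep at absolute zero; a barrier takes in its change from starting point to saddle point.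

This reaction's barrier: 26.5 kcal/mol in electronic energy, 24.8 kcal/mol with zero-point energy; the correction is -1.7 kcal/mol.

Over 59 counted reactions of the class: a median of -1.7 kcal/mol, -2.0 kcal/mol to -1.4 kcal/mol for four in five.

A margin of 0.3 kcal/mol around the electronic barrier less 1.7 kcal/mol took in at least four in five of these reactions: keep it for a further reaction.

Here: 24.8 kcal/mol with the median correction, 24.8 kcal/mol by the calculation: 0.0 kcal/mol apart, inside the margin.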